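Take the structures as drawn, class: `C/[N+:9]([CH2-:2])=[CH:3]\C#N.C[C:6]#[C:1]CO>>C[N:9]1[CH2:2][C:1](CO)=[C:6](C)[C@@H:3]1C#N`. What sits on the reacting atoms? Start with the left-hand partner, an azomethine ylide. N9 carries a methyl group and a formal plus charge. On one side of it stands C2, a methylene end with a formal minus charge. On the other side stands C3, a carbon with one hydrogen and a cyano group, joined to N9 by a double bond as drawn. So the two ends of this three-atom unit differ: C2 has hydrogens alone, and C3 has the cyano group.

Now the other partner, an alkyne. Its triple bond joins C6 and C1. C6 carries a methyl group, and C1 carries a hydroxymethyl group. Neither of these two carbons has a hydrogen.

Which atoms end up joined? Read the product. C3 is bonded to C6 and C2 is bonded to C1, so C3-C6 and C2-C1 are the two new bonds. Notice the pairing: the cyano-bearing carbon meets the methyl-bearing carbon, and the methylene end meets the carbon with the hydroxymethyl group.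

What do you get? Count round the product ring: N9, C2, C1, C6 and C3, five atoms, one of them nitrogen. Where is the remaining double bond? It lies between C6 and C1, which still hold their methyl and hydroxymethyl groups. And the formal charges? They are gone: N9 is a neutral ring nitrogen with its methyl group, and C2 is a methylene between N9 and C1. A single bond now joins N9 to C3, and C3 has four different neighbours: hydrogen, the cyano group, N9 and C6. The product is drawn with a defined configuration at that carbon.

No structure was relaxed in a solvent: each number there rests on single points at the gas-phase geometries and is set against the gas phase; energies are electronic, at B3LYP-D3(BJ)/def2-SVP, the barrier counted from the complex of the two partners; 0.5 kcal/mol or less counts as about the same. In the calculation, this step has a barrier of 7.4 kcal/mol in the gas phase. The conductor-like model raises the barrier by 1.0 kcal/mol in acetonitrile and raises it by 0.5 kcal/mol in toluene: the second counts as about the same as in the gas phase. SMD raises the barrier by 1.4 kcal/mol in acetonitrile and raises it by 0.7 kcal/mol in toluene. For each solvent the two continuum models, the conductor-like one and SMD, give barriers within 0.5 kcal/mol of each other. By charge is meant the IAO charge. The labelled atoms are C2, N9 and C3 of the ylide and C6 and C1 of the alkyne, and at them C3-C6 and C2-C1 form while C6-C1 is drawn triple on the left and double on the right. Signs aside, the labelled atoms bear 0.14 e less charge at the transition state than at the reactant end of the path. Of every 100 steps computed alike whose labelled atoms bear over 0.10 e less charge, signs aside, at the transition state, acetonitrile in the conductor-like model lowers the barrier in 31, leaves it about the same in 36 and raises it in 33: this step is one of the 33 with the higher barrier; in SMD acetonitrile raises this step's barrier.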